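Before the forecaster lay the reaction as drawn, `c1cccc(C(/[CH:5]=[CH:9]/c2ccc(N(C)C)cc2)=O)n1.C1[CH:6]=[CH:1][CH:3]=[CH:7]1.c1c(C(F)(F)F)cc(cc1C(F)(F)F)NC(NC1CCCCC1)=S>>O=C(c1ncccc1)[C@@H:5]1[C@@H:9](c2ccc(cc2)N(C)C)[C@H:7]2[CH:3]=[CH:1][C@@H:6]1C2.N(c1cc(C(F)(F)F)cc(c1)C(F)(F)F)C(NC1CCCCC1)=S`. The forecaster was given the drawings, the bonds that change, the method and the questions, and no number. The forecaster thought at once that the new bonds would form in one concerted step, and that the aryl cyclohexyl thiourea would leave that step unchanged. The reaction is a Diels-Alder reaction of an unsaturated carbonyl compound with a thiourea beside it.

In the substrate, C9 bears the dimethylamino aryl group and C5 the carbonyl group with its pyridine ring. The cyclopentadiene offers its ring ends, C7 and C6, with a methylene between them. C9-C7 and C5-C6 form, C9-C5, C7-C3 and C1-C6 drop to single bonds, and C3-C1 becomes a double bond.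

The forecaster reasoned that the thiourea would act on the carbonyl oxygen and polarise the alkene, making C9 the electrophilic end. The forecaster argued that charge from the diene should collect on the carbonyl unit, so that C9-C7 should form ahead of C5-C6. The aryl group was thought to keep C9 electrophilic, since it could stabilise positive charge there. The forecaster pictured a moderately asynchronous transition state, with C9-C7 the shorter of the two contacts.

Turning to the barrier, the forecaster reasoned that the strong donor would deactivate the alkene. The forecaster argued that part of the push-pull conjugation would be lost as C9 pyramidalised, and that this loss would add to the cost. The forecaster judged that the thiourea should offset part of this, though only moderately. The forecaster concluded that one value for the barrier should weigh all of these effects.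

A neural network potential named OrbMol v2 gave both geometries and energies. The potential was built to copy ωB97M-V/def2-TZVPD. Geometries and energies both include a correction from a small network trained on related steps at the potential's target DFT level. Counting starts at the starting minimum, with gas-phase electronic energy; in that minimum the molecules form a single complex.

The energy comes next. This step has a barrier that comes to 20.1 kcal/mol. The blind guess of 19.0 kcal/mol for the barrier came out 1.1 kcal/mol too low. Across the whole step there is a -16.5 kcal/mol reaction energy between the two end minima, the products staying together as one complex. The barrier starts from one conformer and arrangement of the partners, and a lower one is not ruled out.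

The geometry of the saddle point remains. GFN2-xTB provided the bond orders, of Wiberg's kind. Between the two alkene carbons of the substrate the calculation shows a C9-C5 bond order of 1.36 in the transition structure. Within the cyclopentadiene ring there are a C7-C3 bond order of 1.41, a C3-C1 bond order of 1.40 and a C1-C6 bond order of 1.49.

The contact between C9 and C7 carries a C9-C7 bond order of 0.38. The computed structure shows C9-C7 measuring 2.08 Å in the transition structure, beside C9-C7 of length 1.57 Å at the product end. The blind guess of 2.10 Å for C9-C7 at the saddle point came out 0.02 Å too long.

The contact between C5 and C6 carries a C5-C6 bond order of 0.23. Here the computed structure shows C5-C6 measuring 2.34 Å at the saddle, beside C5-C6 of length 1.57 Å at the end of the path. The blind forecast of 2.45 Å for C5-C6 in the transition structure ended up 0.11 Å too long. The drawing leaves out a hydrogen bond from a hydrogen on nitrogen of the aryl cyclohexyl thiourea to a carbonyl oxygen, present at all three points. The carbonyl group on the alkene lies away from the diene (exo), and the other approach is not told here.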